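The bonds to be made and broken are read from the two sides of the reaction: `CCOC(=O)[C@:2]1([N+:4](=[O:1])[O-:9])CCCC[CH2:5]1>>CCOC(=O)[C:2]1=[CH:5]CCCC1.[N:4](=[O:1])[OH:9]`. As drawn, from left to right, this step is a five-centre loss of nitrous acid from a nitroalkane. H5-O9 forms, and H5-C5 and C2-N4 break. The left side is one molecule, a six-membered carbon ring with an ethyl ester group and a nitro group on the same ring carbon. That carbon is C2, and it carries no hydrogen. Its ring neighbour C5 is a methylene carbon, and H5 is one of its two hydrogens. In the nitro group, N4 is bonded to C2 and bears a formal positive charge, O9 bears a formal negative charge, and O1 is the doubly bonded oxygen. The right side is two molecules. One is an ethyl cyclohexenecarboxylate, in which C5-C2 rises to a double bond and C5 has one hydrogen. The other is nitrous acid, made up of N4, O1, O9 and H5. O9, a terminal oxygen of the nitro group on the left, is the hydroxyl oxygen on the right, bonded to the former H5. N4 and O9 carry no formal charge in nitrous acid. The class is one in which one molecule becomes two; geometries, harmonic frequencies and energies are all computed at B3LYP-D3(BJ)/def2-SVP in the gas phase; for both reaction energies the reactant side's energy is taken off the product side's: a difference between the separate, relaxed molecules of the two sides. In electronic energy the reaction energy is 21.4 kcal/mol, with zero-point energy 17.4 kcal/mol: this step's correction comes to -4.0 kcal/mol. Zero-point energy is what vibrations hold even at absolute zero; two molecules made from one have fewer vibrations together than the one had. Over all 8,144 computed steps in which one molecule becomes two, whatever their class, none larger than 24 non-hydrogen atoms, the median of the corrections is -3.8 kcal/mol and four in five fall between -5.0 kcal/mol and -2.4 kcal/mol; so a step of no known class is estimated by its electronic reaction energy less 3.8 kcal/mol, with 1.4 kcal/mol as the margin. In this class by itself 66 steps are counted: a median correction of -4.3 kcal/mol, with four in five from -4.7 kcal/mol to -3.8 kcal/mol; the step told here stands inside that range. The class's rule gives a further step's reaction energy with zero-point energy as its electronic reaction energy less 4.3 kcal/mol, give or take 0.5 kcal/mol, that range's farthest reach from its median; what the margin covers is the correction's spread, not the error of a reaction energy. Here the rule by the count of molecules yields 17.6 kcal/mol and the calculation 17.4 kcal/mol: a gap of 0.2 kcal/mol, inside that rule's margin of 1.4 kcal/mol. The class's rule yields 21.4 kcal/mol less 4.3 kcal/mol, that is 17.1 kcal/mol, and leaves 0.3 kcal/mol to the computed 17.4 kcal/mol: inside the class's margin of 0.5 kcal/mol; here the coarser rule comes nearer.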